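Looking at the drawings first: in `COC(=O)[CH:7]=[C:6](C)C` and in `C[C:6](C)=[CH:7]C=O`, C6 carries two methyl groups and C7 carries one hydrogen plus a carbonyl group. That carbonyl group is the one change: methoxycarbonyl in one alkene, formyl in the other. Each alkene meets `[CH2:4]=[N+:2]=[N-:8]`, whose two ends are C4 and N8. Drawn out, the reactions are `[CH2:4]=[N+:2]=[N-:8].COC(=O)[CH:7]=[C:6](C)C>>COC(=O)[C@H:7]1[N:8]=[N:2][CH2:4][C:6]1(C)C` for the methoxycarbonyl member and `[CH2:4]=[N+:2]=[N-:8].C[C:6](C)=[CH:7]C=O>>C[C:6]1(C)[CH2:4][N:2]=[N:8][C@@H:7]1C=O` for the formyl member. Two bonds form, C4-C6 and N8-C7, and a ring of five atoms closes. C6-C7 drops to a single bond, and so does C4-N2. The varied group sits directly on C7, an atom that gets a new bond, and C6 next door gets the other one.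

From these structures the forecaster reasoned that the filled orbital on C4 would interact with the empty orbital of the alkene, and that the interaction would be stronger the lower that empty orbital lay. It judged that a formyl group would pull electron density out of the alkene more strongly than an ester group. It reasoned that the ester oxygen would give its lone pair back into the carbonyl. The forecaster expected the formyl alkene to be the more polarized one, with more positive character on C6. It also thought that the formyl hydrogen would take up less room near C7 than the methoxy group. The forecaster concluded that both factors would favour the formyl member and that its barrier would be the lower one.

Energies are given in electronic energy at ωB97M-V/def2-TZVP//B3LYP-D3(BJ)/def2-SVP in the gas phase, unless something else is named, and a barrier is counted from the separated molecules. On the ranking of the two barriers: the blind forecast that the formyl member would have the lower barrier holds: the barrier in electronic energy above the separated molecules at ωB97M-V/def2-TZVP//B3LYP-D3(BJ)/def2-SVP in the gas phase for the methoxycarbonyl member, 15.3 kcal/mol, is higher than that for the formyl member, 13.4 kcal/mol. The blind forecast of 2.5 kcal/mol for the gap by which the formyl member would lie below the other, both barriers taken in electronic energy above the separated molecules at ωB97M-V/def2-TZVP//B3LYP-D3(BJ)/def2-SVP in the gas phase, came out 0.6 kcal/mol too large, which counts as a hit. With the group on C7 swapped, the barrier in electronic energy above the separated molecules at ωB97M-V/def2-TZVP//B3LYP-D3(BJ)/def2-SVP in the gas phase of the formyl member lies 1.9 kcal/mol below that of the methoxycarbonyl member.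

Now each member's transition state. The varied group stands on C7. The bond to ask about is N8-C7, and then C4-C6. Bond orders are Wiberg bond orders in the IAO basis, at B3LYP-D3(BJ)/def2-SVP. Across the pair, the two members are about the same in the mean share of their change in bond order that the two forming bonds have made, the share of its change in bond order that C4-C6 has made and the share of its change in bond order that N8-C7 has made, all at the transition state. Within each member, at the transition state of the methoxycarbonyl member, C4-C6 is further along than N8-C7, and at the transition state of the formyl member, C4-C6 is further along than N8-C7. Position on the path: the transition state is early in both members. On how evenly the two bonds change, the synchronicity at the transition state of the methoxycarbonyl member, 0.73, is larger than that at the transition state of the formyl member, 0.67. At the end of the step, the reaction energy in electronic energy between the separate, relaxed molecules of the two sides at ωB97M-V/def2-TZVP//B3LYP-D3(BJ)/def2-SVP in the gas phase for the methoxycarbonyl member, -33.2 kcal/mol, is lower than that for the formyl member, -32.0 kcal/mol. One further pair of barriers: the barrier in electronic energy above the separated molecules at B3LYP-D3(BJ)/def2-SVP in the gas phase for the methoxycarbonyl member, 12.3 kcal/mol, is higher than that for the formyl member, 10.4 kcal/mol.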